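We start at the board with what the drawing gives us: `C[C:7]#[N+:9][CH2-:3].C[C:8](C)=[CH:1]C(F)(F)F>>C[C:7]1=[N:9][CH2:3][C:8](C)(C)[C@@H:1]1C(F)(F)F`. In the alkene `C[C:8](C)=[CH:1]C(F)(F)F`, C1 carries the trifluoromethyl group and one hydrogen, and C8 carries two methyl groups. In `[CH2-:3][N+:9]#[C:7]C`, C7 carries one methyl group and C3 is a bare methylene end. We need two new bonds, C7-C1 and C3-C8, and the product `CC1=NCC(C)(C)[C@@H]1C(F)(F)F` shows both of them in its ring.

Now we rub out one group. The alkene `C[C:8](C)=[CH:1]C1OCCO1` has the 1,3-dioxolan-2-yl group on C1 where the trifluoromethyl group stood. Everything else on the board stays as drawn. The change sits directly on C1, an atom that takes a new bond, and C8 stands next to it.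

What would someone say who has only these drawings? The forecaster pictured the nitrile ylide as the electron-rich component. The forecaster reasoned that the barrier would depend on how low the empty orbital of the alkene lay. The forecaster argued that the trifluoromethyl group would pull that orbital down strongly as an inductive acceptor on C1. The forecaster thought the 1,3-dioxolan-2-yl group would be a far weaker acceptor and would leave the alkene with a higher empty orbital. The forecaster expected the trifluoromethyl alkene to have the lower barrier, and it guessed a size for the gap between the two.

Energies are given in electronic energy at ωB97M-V/def2-TZVP//B3LYP-D3(BJ)/def2-SVP in the gas phase and a barrier is counted from the separated molecules, unless something else is named. The blind forecast that the trifluoromethyl member would have the lower barrier holds: the barrier in electronic energy above the separated molecules at ωB97M-V/def2-TZVP//B3LYP-D3(BJ)/def2-SVP in the gas phase for the trifluoromethyl member, 4.9 kcal/mol, is lower than that for the 1,3-dioxolan-2-yl member, 7.1 kcal/mol. For the size of the gap, the blind forecast of 3.0 kcal/mol for the gap by which the trifluoromethyl member would lie below the other, both barriers taken in electronic energy above the separated molecules at ωB97M-V/def2-TZVP//B3LYP-D3(BJ)/def2-SVP in the gas phase, came out 0.8 kcal/mol too large, which counts as a hit. From one member to the other, the barrier in electronic energy above the separated molecules at ωB97M-V/def2-TZVP//B3LYP-D3(BJ)/def2-SVP in the gas phase of the 1,3-dioxolan-2-yl member lies 2.2 kcal/mol above that of the trifluoromethyl member.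

Now we draw each transition state and go bond by bond. The bond orders are of Wiberg's kind, in the IAO basis and the charges are IAO charges, at B3LYP-D3(BJ)/def2-SVP. The bond to ask about now is C7-C1, made at the carbon that carries the varied group. C7-C1 at the transition state of the 1,3-dioxolan-2-yl member, 2.40 Å, is shorter than that bond at the transition state of the trifluoromethyl member, 2.45 Å. Across the alkene stands C3-C8, the bond made at the carbon with the two methyl groups. Within each member we now hold the two distances against each other. C7-C1 at the transition state of the trifluoromethyl member, 2.45 Å, is shorter than C3-C8, 2.52 Å, and C3-C8 at the transition state of the 1,3-dioxolan-2-yl member, 2.55 Å, is longer than C7-C1, 2.40 Å.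

How evenly do the two bonds come along? At the transition state of the trifluoromethyl member, C3-C8 and C7-C1 are about equally far along, and at the transition state of the 1,3-dioxolan-2-yl member, C3-C8 and C7-C1 are about equally far along. And where on the path does the saddle point stand? The transition state is early in both members.

Then the charges on the reacting atoms. We look at C1, where the group was changed, and the charge on C1 at the transition state of the 1,3-dioxolan-2-yl member, -0.19 e, is more positive than that at the transition state of the trifluoromethyl member, -0.25 e. At C8 the calculation has a charge of 0.03 e on C8 at the transition state of the trifluoromethyl member and a charge of 0.01 e on C8 at the transition state of the 1,3-dioxolan-2-yl member. On the two reacting carbons of the other molecule, the two members are about the same in the charge on C7 and the charge on C3, all at the transition state.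

Where does the step end, once the ring stands? The reaction energy in electronic energy between the separate, relaxed molecules of the two sides at ωB97M-V/def2-TZVP//B3LYP-D3(BJ)/def2-SVP in the gas phase for the trifluoromethyl member, -77.4 kcal/mol, is higher than that for the 1,3-dioxolan-2-yl member, -78.9 kcal/mol. A final pair of barriers goes on the board: the barrier in electronic energy above the separated molecules at B3LYP-D3(BJ)/def2-SVP in the gas phase for the trifluoromethyl member, 0.8 kcal/mol, is lower than that for the 1,3-dioxolan-2-yl member, 2.5 kcal/mol.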